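A: The forecaster could see the structures and the list of bonds that change, and it could see no number from the calculation. The reaction as drawn is `FC(CO[C@@:4]([O-:8])(c1c(O)cc2c(c1O)CO[C@@H](CCCCCCCO)C2)[NH2+:2]CCC)(F)F.c1ccc[nH:5][c:7]1=[O:6]>>Oc1c(c(O)c2CO[C@@H](CCCCCCCO)Cc2c1)[C@:4]([NH:2]CCC)([OH:8])OCC(F)(F)F.c1ccc[c:7]([n:5]1)[OH:6]`.

B: What can anyone read off that drawing?

A: In the substrate N2 carries H2 and a formal positive charge, while O8 carries a formal negative charge. N2 and O8 are both bonded to C4. The pyridone holds H5 on N5 and has O6 double-bonded to C7.

B: Give the step its name, then the bonds.

A: As drawn, the step is a proton relay by way of 2-pyridone that turns a zwitterionic tetrahedral adduct into the neutral form. Two bonds form, O8-H5 and H2-O6. Two bonds break, N2-H2 and N5-H5. In the products N2 is neutral, O8 belongs to a hydroxyl group, and the ring bears a hydroxyl group on C7.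

B: What did the forecaster make of the height of this step?

A: The forecaster pictured the reactant as a shallow minimum. The forecaster reasoned that both hydrogens would lie across short contacts in a cyclic arrangement, so that the heavy atoms would have to move little. The forecaster judged the barrier from those points. It thought the free energy correction should change that figure little.

B: And the two forming bonds at the transition state?

A: The forecaster reasoned that the alkoxide oxygen O8 would be the strongest base present. It assumed the trifluoroethoxy group would temper that basicity only a little. The forecaster expected H5 to lie close to O8 at the saddle. The forecaster argued that O6 would pull on H2 as the pyridone lost H5. H2 was thought to remain mostly on N2, which would leave H2-O6 stretched.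

B: Now the calculation. How high is the step?

A: Coordinates and energies were produced by a neural network potential, OrbMol v2. Numbers mean gas-phase free energy (1 atm, 298 K, Grimme's treatment of low modes), measured from the starting minimum, save where noted; in that minimum the molecules lie together as one complex. The step has a barrier of 2.5 kcal/mol. The blind guess of 3.0 kcal/mol for the barrier lies 0.5 kcal/mol over the calculated value. The barrier belongs to a single initial conformer.

B: How do the two sides of the step compare?

A: This step has a reaction energy that comes to -2.2 kcal/mol between the minima at either end, with the products together as one complex.

B: Take the bonds that break. What do they look like in the reactant?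

A: They show N2-H2 of length 1.05 Å in the path's first minimum and an N5-H5 distance of 1.04 Å at the start of the path. N2-H2 at the saddle, 1.21 Å, is shorter than N5-H5, 1.29 Å.

B: How much bond is there at the transition state, on each of the four?

A: Bond orders are Wiberg's, from GFN2-xTB. The two bonds that break carry a bond order of 0.53 for N2-H2 at the transition state and a bond order of 0.42 for N5-H5. The two that form carry a bond order of 0.45 for O8-H5 and a bond order of 0.35 for H2-O6.

B: Do the carbon-oxygen bonds have numbers as well?

A: They do: the computation yields a bond order of 1.16 for O8-C4 and a bond order of 1.35 for O6-C7.

B: Then the distances for the bond that forms at O8.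

A: The finished hydroxyl group in the product shows an O8-H5 distance of 0.99 Å at the path's end. Beside it comes an O8-H5 distance of 1.19 Å in the transition state. The forecast of 1.15 Å for O8-H5 is 0.04 Å shorter than the calculated value.

B: And the bond that forms at O6?

A: The hydroxyl group on the ring shows H2-O6 measuring 1.00 Å at the end of the path. Beside it comes an H2-O6 distance of 1.29 Å at the saddle. The guess of 1.40 Å for H2-O6 is 0.11 Å longer than the calculated value. The potential approximates ωB97M-V in def2-TZVPD. The energy of the saddle point was lowered by three tenths of a kcal/mol, a shift fitted to DFT on like steps.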